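Which ring shape, boat or chair, gives this rearrangement the lower barrier, and what differs between the two transition states?

Let us begin with what the drawing shows: `CO[C:2](=[CH2:1])[O:4][CH2:9]/[CH:5]=[CH:3]/c1ccc(Cl)cc1>>CO[C:2]([CH2:1][C@H:3](c1ccc(Cl)cc1)[CH:5]=[CH2:9])=[O:4]`. The starting molecule, `CO[C:2](=[CH2:1])[O:4][CH2:9]/[CH:5]=[CH:3]/c1ccc(Cl)cc1`, has a methoxy group and O4 on C2, and C2 is double-bonded to the methylene end C1. O4 is also bonded to C9, a methylene carbon, and C9 is joined to C5. C5 is double-bonded to C3, and C3 carries the para-chlorophenyl group, trans to C9 across that double bond. The chain C1, C2, O4, C9, C5, C3 thus holds six atoms, with a double bond at each end.

Now the change itself. C1-C3 forms and O4-C9 breaks. C2-O4 rises to a double bond, C9-C5 rises to a double bond, C1-C2 drops to a single bond and C5-C3 drops to a single bond. In the product, `[CH2:9]=[CH:5][C@H:3]([CH2:1][C:2](=[O:4])OC)c1ccc(Cl)cc1`, C2 is the ester carbon, and C3 carries the para-chlorophenyl group, C1 and a vinyl group made of C5 and C9.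

Both paths make and break exactly these bonds, and both run from the same start to the same product. They go by the shape of the ring of six reacting atoms: at the saddle point those atoms lie roughly as in the boat form of cyclohexane on one path and as in the chair form on the other.

From these structures alone one would expect the chair to keep the substituents on the forming bond staggered. A forecaster reasoned that the boat would bring the substituents on C3 and C1 into eclipsed positions. The para-chlorophenyl group was thought to sit pseudoequatorial in the chair. The forecaster reasoned that this group would be pushed toward C1 in the boat. The methoxy group on C2 should not favour the boat. The forecaster expected that the chair path would lie clearly below the boat path, by a gap typical for an acyclic substrate.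

What follows is electronic energy at ωB97M-V/def2-TZVP on geometries from B3LYP-D3(BJ)/def2-SVP in the gas phase, with each barrier counted from the reactant at its lowest located minimum, wherever nothing else is named. The blind forecast that the chair path would have the lower barrier holds: the barrier in electronic energy above the reactant at its lowest located minimum at ωB97M-V/def2-TZVP//B3LYP-D3(BJ)/def2-SVP in the gas phase on the chair path, 24.5 kcal/mol, is lower than that on the boat path, 25.9 kcal/mol. Now the size of the difference: the blind forecast of 4.0 kcal/mol for the gap by which the chair path would lie below the other, both barriers taken in electronic energy above the reactant at its lowest located minimum at ωB97M-V/def2-TZVP//B3LYP-D3(BJ)/def2-SVP in the gas phase, came out 2.6 kcal/mol too large. The chair path is favoured over the boat path, of the paths computed, and the barrier in electronic energy above the reactant at its lowest located minimum at ωB97M-V/def2-TZVP//B3LYP-D3(BJ)/def2-SVP in the gas phase of the chair path lies 1.4 kcal/mol below that of the boat path. For the step as a whole, the reaction energy in electronic energy between the reactant and the product, each at its lowest located minimum at ωB97M-V/def2-TZVP//B3LYP-D3(BJ)/def2-SVP in the gas phase on the boat path, -34.0 kcal/mol, and that on the chair path, -34.0 kcal/mol, are about the same.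

To follow how far each bond has come, keep in mind that bond orders are Wiberg bond orders in the IAO basis, at B3LYP-D3(BJ)/def2-SVP. On the boat path the calculation finds lengths of 2.59 Å for C1-C3 and 1.92 Å for O4-C9 at the boat transition state, and at the boat transition state, O4-C9 is further along than C1-C3. The optimised structure on the chair path has lengths of 2.52 Å for C1-C3 and 1.91 Å for O4-C9 at the chair transition state, and O4-C9 is further along than C1-C3 at the chair transition state. As for the position on the path, the transition state is early in both paths. Side by side, the two paths are about the same in the O4-C9 distance and the mean share of their change in bond order that the two forming and breaking bonds have made, all at the transition state.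

The synchronicity gives one contrast: the synchronicity at the boat transition state, 0.56, is smaller than that at the chair transition state, 0.63. The forming bond gives another: C1-C3 at the chair transition state, 2.52 Å, is shorter than that bond at the boat transition state, 2.59 Å.

Does the C1-C3 distance at the transition state go along with the barrier here?

In this pair the lower barrier in electronic energy above the reactant at its lowest located minimum at ωB97M-V/def2-TZVP//B3LYP-D3(BJ)/def2-SVP in the gas phase goes with the shorter C1-C3 distance at the transition state.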